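`c1coc(C2CC[C:1](=[O+:8][O-:9])CC2)c1`

Two ring methylene groups stand next to the reacting carbon C1 in `c1coc(C2CC[C:1](=[O+:8][O-:9])CC2)c1>>c1coc(C2CC[C:1]3(CC2)[O:9][O:8]3)c1`, and C1 bears O8 through a double bond, with O9 attached to O8 as the terminal atom. The step drawn here, read from left to right, is a closure of a carbonyl oxide to a dioxirane. On the reactant side, `[O-:9][O+:8]=[C:1]1CCC(c2ccco2)CC1` is a carbonyl oxide built on a six-membered carbocycle. O8 carries the formal positive charge, and O9, bonded to O8 alone, carries the formal negative charge. A furan ring is attached to the carbocycle at the ring carbon opposite C1, through the furan carbon next to the furan oxygen. On the product side, `c1coc(C2CC[C:1]3(CC2)[O:9][O:8]3)c1` is a spiro compound: C1 is the one atom shared by the six-membered carbocycle and a three-membered ring made up of C1, O8 and O9. This three-membered ring is the dioxirane, and it has no formal charges. The new bond is C1-O9, which closes the three-membered ring and gives O9 a second neighbour. C1-O8 drops to a single bond as drawn. C1 bears two oxygen atoms and two carbon atoms in the product. Each reaction energy is taken between the reactant and the product, each at its lowest located minimum; the energies are electronic, in the gas phase; the geometries come from B3LYP-D3(BJ)/def2-SVP and stay the same at both levels. At B3LYP-D3(BJ)/def2-SVP this step's reaction energy is -21.1 kcal/mol; at ωB97M-V/def2-TZVP it is -25.7 kcal/mol; the shift is -4.6 kcal/mol. Within the class, over 32 counted steps, the same change of level shifts the reaction energy by -4.6 kcal/mol in the median, by -5.9 kcal/mol to -3.8 kcal/mol in eight of ten; this step, not one of those counted, lies inside that span. As to a further step of the class, take 4.6 kcal/mol off its reaction energy at B3LYP-D3(BJ)/def2-SVP to estimate the one at ωB97M-V/def2-TZVP; 1.3 kcal/mol is the margin (how far that span reaches from its median); the margin tells how well the one level can stand in for the other in this class, not how accurate either is. Worked on this step, -21.1 kcal/mol less 4.6 kcal/mol makes -25.7 kcal/mol: the value at ωB97M-V/def2-TZVP, to the tenth; if the 4.6 kcal/mol is left out, the gap comes to 4.6 kcal/mol.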